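Take the reaction on the board, `Fc1ccccc1[C:4]#[N+:1][S-:5].CS[C:8]#[C:3]C>>CS[c:8]1[c:4](-c2ccccc2F)[n:1][s:5][c:3]1C`, and start with the bonds that have to be made: C4-C8 and S5-C3 form, while C4-N1 and C8-C3 stay in place as bonds and end up inside a ring.

The step drawn here, read from left to right, is a 1,3-dipolar cycloaddition of a nitrile sulfide to an alkyne.

What is the molecule on the left? It is `Fc1ccccc1[C:4]#[N+:1][S-:5]`, the nitrile sulfide, a chain of three atoms, C4, N1 and S5, drawn with a triple bond from C4 to N1 and a single bond from N1 to S5. Where do the formal charges sit? N1 carries the plus and S5 the minus. S5 is the terminal atom of the chain and has no other neighbour. What sits on the other end? C4 carries a benzene ring, and that ring bears a fluorine on the carbon next to the one joined to C4.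

Now the second molecule, `C[C:3]#[C:8]SC`. It is an alkyne, with C8 and C3 joined by a triple bond. Which groups does it carry? C8 bears a methylthio group, attached through its sulfur, and C3 bears a methyl group. Neither alkyne carbon carries a hydrogen.

Where do all these atoms end up? On the right stands `CS[c:8]1[c:4](-c2ccccc2F)[n:1][s:5][c:3]1C`. Go round its five-membered ring: S5, N1, C4, C8, C3, and back to S5. The new bond C4-C8 joins the carbon with the fluorophenyl group to the carbon with the methylthio group. The new bond S5-C3 joins the terminal sulfur to the carbon with the methyl group. Does anything split off? Nothing does: every atom of both molecules is still there in the product as drawn. Each group also stays on its own atom, the fluorophenyl group on C4, the methylthio group on C8 and the methyl group on C3. N1 and S5 bear no group in the ring, and the product is drawn with no formal charges.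

How far a bond has come means the share that it has made of its change in Wiberg bond order between the path's two ends; energies are electronic, at B3LYP-D3(BJ)/def2-SVP, in the gas phase, counted from the complex of the two partners. The step has a barrier of 17.9 kcal/mol and a reaction energy of -67.3 kcal/mol. The saddle point in numbers: C4-C8 2.34 Å (bond order 0.21) and S5-C3 2.68 Å (bond order 0.24). On the mean the two forming bonds have come 19% of their way at the saddle point; the 205 steps of its class computed alike show a median of 18%, eight of ten between 16% and 20%: this step lies at the upper edge of that span, within a point of its end. Halved at the median of their reaction energies, -75.4 kcal/mol, these steps show a median of 17% at the saddle points of the more downhill half and of 19% in the other half: in this class the bonds have come less far at the saddle points of the more downhill steps; this step is of the less downhill half. Three classes, computed alike and ordered by their median reaction energies, each with that median and, behind it, the median of how far the bonds have come at its saddle points: this step's own class, 205 steps: -75.4 kcal/mol, 18%; 299 steps of the kind a 1,3-dipolar cycloaddition of a sulfine (a thiocarbonyl oxide) to an alkene: -30.6 kcal/mol, 37%; 54 steps of the kind an ester pyrolysis (syn elimination of an acid from a carboxylic or carbonic ester): +9.6 kcal/mol, 53%. Within 2 points of the median of this step's class: there lie eight of ten or more of its steps, and so much a next step of the class has to allow for; less far the more downhill that next step is. B3LYP-D3(BJ)/def2-SVP puts this step's reaction energy too high: on the same geometries ωB97M-V/def2-TZVP gives -77.4 kcal/mol. At ωB97M-V/def2-TZVP the median reaction energy for this step's class would be about -83 kcal/mol in place of -75.4 kcal/mol. At ωB97M-V/def2-TZVP the median reaction energy for the 1,3-dipolar cycloaddition of a sulfine to an alkene would be about -27 kcal/mol in place of -30.6 kcal/mol.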